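Which bonds have to be made and broken in `O=[N+]([O-])c1ccc([C:8]2=[CH:3][C@H:6]3[O:4][C:11](=O)[C@:5]2(F)[CH:7]=[CH:10]3)cc1>>O=[C:11]=[O:4].O=[N+]([O-])c1ccc(-[c:8]2[c:5](F)[cH:7][cH:10][cH:6][cH:3]2)cc1`?

As drawn, from left to right, this step is a retro-Diels-Alder loss of carbon dioxide from the bicyclic adduct of a 2-pyrone and an alkyne.

Two bonds break, C5-C11 and C6-O4, and no bond forms between atoms that stand apart in the reactant.

What is the reactant built on? Its skeleton is a bicycle with two bridgehead carbons, C5 and C6, joined by three bridges of two atoms each. One bridge is the double bond between C8 and C3, a second is the double bond between C7 and C10, and the third is the lactone link of C11 and O4, with C11 carrying a carbonyl oxygen. The four alkene carbons and the two bridgeheads make up a six-membered carbocycle.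

What sits at the reacting atoms? C5 bears fluorine, and its other three bonds go to C11, C7 and C8. C6 bears one hydrogen, and its other three bonds go to O4, C3 and C10. C8 carries the para-nitrophenyl group.

What is new on the product side? O4-C11 rises to a double bond, and C11 with its two oxygens is now a separate molecule of carbon dioxide. The six-membered carbocycle is now a benzene ring, with fluorine on C5, the para-nitrophenyl group on the neighbouring C8, and one hydrogen on each of C3, C6, C7 and C10.

Electronic energies in the gas phase, barriers from the reactant at its lowest located minimum; both levels on geometries from B3LYP-D3(BJ)/def2-SVP.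

The barrier of this step: 14.0 kcal/mol at B3LYP-D3(BJ)/def2-SVP; 18.9 kcal/mol at ωB97M-V/def2-TZVP; the move, +4.9 kcal/mol.

Of its class 357 steps are computed alike: for them that move has a median of +4.8 kcal/mol, and eight of ten lie between +4.3 kcal/mol and +5.3 kcal/mol: this step lies inside that span.

What carries over to a next step computed alike is the barrier at B3LYP-D3(BJ)/def2-SVP plus the class's median, with an allowance of 0.5 kcal/mol, as an estimate of the barrier at ωB97M-V/def2-TZVP: in the class itself that held for eight of ten or more of the steps.

If nothing is added, this step's barrier at B3LYP-D3(BJ)/def2-SVP is 4.9 kcal/mol off the one at ωB97M-V/def2-TZVP; once the median is added the distance is 0.1 kcal/mol (the sum: 18.8 kcal/mol): within the allowance.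

This step is itself among the 357 steps counted.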